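In the reactant `C=[CH:5][O:3]/[C:4](N)=[C:7](\C)O` the oxygen O3 joins two unsaturated carbons. On one side stands C5, the inner carbon of a vinyl group whose terminal methylene takes no part in the change. On the other side stands C4, which bears an amino group and is drawn with a double bond to C7. C7 in turn carries a methyl group and a hydroxyl group. In the product `C=[CH:5][C@:7](C)(O)[C:4](N)=[O:3]` the vinyl group stands on C7, which is now a carbon with four single bonds, and C4 is the carbon of an amide group. Two bonds are exchanged between the two drawings: C7-C5 forms and C5-O3 breaks. Beside them, C4-O3 rises to a double bond, and C4-C7 drops to a single bond. The reacting atoms C5, O3, C4 and C7 make up a ring of four atoms at the transition state.

What would one expect from these structures alone? The forecaster reasoned that the vinyl group shifts intact over the three-atom backbone, so that C5 would have to bridge O3 and C7 in a four-centred arrangement. It reasoned that the migrating carbon could bond well to neither terminus at once, so the barrier should be that of an intrinsically difficult shift. The forecaster argued that the amino, hydroxyl and methyl groups would make C7 a nucleophilic centre, and that they would stabilise the fragment left when the carbon-oxygen bond loosens. The barrier was therefore expected to be eased relative to an unsubstituted vinyl ether. The forecaster pictured a transition state leaning toward dissociation, with both contacts of C5 expected to be stretched. It concluded that the breaking bond would have come further than the forming one.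

How long are the two contacts of C5 at the saddle point? The calculation gives 2.02 Å for C7-C5 and 1.67 Å for C5-O3 at the transition state. For the forming bond, the forecast of 2.15 Å for C7-C5 came out 0.13 Å too long, which counts as a hit. For the breaking bond, the forecast of 2.00 Å for C5-O3 came out 0.33 Å too long.

How far each bond has changed is a matter of bond orders; the bond orders are of Wiberg's kind, in the IAO basis and the charges are IAO charges, at B3LYP-D3(BJ)/def2-SVP on the data set's geometries. The calculation gives C7-C5 with a bond order of 0.45 at the transition state and C5-O3 with a bond order of 0.61. In shares of the whole change, C7-C5 has made 46% of its change in bond order, and C5-O3 has made 41% of its change in bond order. On the comparison of the two: the blind forecast that C5-O3 would be further along than C7-C5 at the transition state stays open: the calculation does not settle it. The backbone shows C4-O3 with a bond order of 1.29 at the transition state and C4-C7 with a bond order of 1.14. As to where the saddle point stands between the two sides, this is a central transition state.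

Is charge separated between the migrating carbon and its two termini? The calculation gives 0.03 e on C5 at the transition state, -0.38 e on O3 and 0.07 e on C7.

The energies remain, and their convention is this: barriers are counted from the reactant as the data set optimised it on its own; unless something else is named they are given in electronic energy, in the gas phase, at B3LYP-D3/TZVP. The energies are the RGD1 data set's own, at B3LYP-D3/TZVP; the set assigned the saddle point to this reaction with a trained classifier and reports no path followed from it at a DFT level; bond orders and charges are ours, at B3LYP-D3(BJ)/def2-SVP on the data set's geometries. For the height of the step the calculation gives a barrier of 50.7 kcal/mol in electronic energy at B3LYP-D3/TZVP in the gas phase (above the reactant as the data set optimised it on its own). On that height, the blind forecast of 42.0 kcal/mol for the barrier in electronic energy at B3LYP-D3/TZVP in the gas phase (above the reactant as the data set optimised it on its own) came out 8.7 kcal/mol too low. Between the two sides the calculation gives a reaction energy of -34.8 kcal/mol in electronic energy at B3LYP-D3/TZVP in the gas phase (between the molecules of the two sides, each as the data set optimised it on its own). For the way back, the calculation gives an 85.5 kcal/mol reverse barrier in electronic energy at B3LYP-D3/TZVP in the gas phase (above the product as the data set optimised it on its own).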